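`CC(C)(C)[C@H]1C[C@H:2]2[N:7]=[N:3][C@:9]1(C)[N:1]=[N:8]2`

Study notes, this step, for later. C9 carries a methyl group and sits next to the ring carbon with the tert-butyl group. C2 carries a hydrogen and sits next to the ring methylene. Two nitrogen bridges link C2 and C9: one runs from C9 through N1 and N8 to C2, the other from C9 through N3 and N7 to C2. The reaction as drawn: `CC(C)(C)[C@H]1C[C@H:2]2[N:7]=[N:3][C@:9]1(C)[N:1]=[N:8]2>>CC(C)(C)[C@H]1C[CH:2]=[N:7][N:3]=[C:9]1C.[N:8]#[N:1]`. As drawn, from left to right, this step is a retro-Diels-Alder loss of dinitrogen from the bicyclic adduct of an azine and an alkene.

Reading the drawing: C9-N1 and N8-C2 break, and N1 and N8 leave as dinitrogen. In the ring left behind, C2-N7 rises to a double bond, C9-N3 rises to a double bond, and N7-N3 drops to a single bond; in the leaving unit, N1-N8 rises to a triple bond.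

What would one guess from the structures alone? The forecaster reasoned that the barrier should be easy to cross, since both departing bonds were weak. It thought the transition state would already enjoy much of the conjugation of the product ring. The two breaking bonds were not expected to be equivalent. The forecaster argued that the methyl group on C9 and the neighbouring nitrogen lone pair would stabilise loosening at C9. It concluded that C9-N1 would stretch earlier and further than N8-C2. The forecaster assumed that the path would have one transition state and no intermediate. It reasoned that a strongly exothermic step with a leaving unit needing little reorganization should have an early transition state.

Now the path. Unless something else is named, an energy here is an electronic energy at B3LYP-D3(BJ)/def2-SVP in the gas phase, and a barrier is counted from the minimum at the reactant end of the path. Bond orders are Wiberg bond orders in the IAO basis and charges are IAO charges.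

Look at C9-N1 and N8-C2: 25% into the stretch of the path in which the bonds change, the electronic energy at B3LYP-D3(BJ)/def2-SVP in the gas phase stands at 8.8 kcal/mol above the minimum at the reactant end of the path; C9-N1 is 1.81 Å long (bond order 0.59), N8-C2 is 1.74 Å long (0.65).

Where does the transition state lie? The transition state comes at 29% of the stretch of the path in which the bonds change. The blind forecast that the transition state would be early does not hold: the two breaking bonds have made 42% of their change in bond order at the transition state, on average: by that measure (under 40% early, over 60% late) it is central; where it lies on the way, in per cent of the stretch, is another measure.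

How high is the saddle point? The calculation gives a 12.1 kcal/mol barrier in electronic energy above the minimum at the reactant end of the path at ωB97M-V/def2-TZVP//B3LYP-D3(BJ)/def2-SVP in the gas phase. The path itself has a 9.1 kcal/mol barrier in electronic energy above the minimum at the reactant end of the path at B3LYP-D3(BJ)/def2-SVP in the gas phase. The blind forecast of 17.0 kcal/mol for the barrier in electronic energy above the minimum at the reactant end of the path at B3LYP-D3(BJ)/def2-SVP in the gas phase came out 7.9 kcal/mol too high.

Do C9-N1 and N8-C2 change one after the other? The blind forecast that C9-N1 would change before N8-C2 along the path does not hold: along the path C9-N1 and N8-C2 change together.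

And the number of stages along the path: the forecast that the path would run in one stage holds: the path has a single stage.

Now C9-N1 and N8-C2 once more, on the other side of the saddle point: 97% into the stretch of the path in which the bonds change, the electronic energy at B3LYP-D3(BJ)/def2-SVP in the gas phase stands at 19.1 kcal/mol below the minimum at the reactant end of the path; C9-N1 is 2.43 Å long (bond order 0.05), N8-C2 is 2.46 Å long (0.05).

The point at 97% of that stretch is not the path's end: its energy stands 17.9 kcal/mol above the minimum at the product end of the path. The step has a reaction energy in electronic energy between the minima at the two ends of the path at B3LYP-D3(BJ)/def2-SVP in the gas phase that comes to -37.0 kcal/mol.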